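Which molecules meet in this step, and which bonds does the product have that they lack?

The groups at the reacting atoms can be read from the drawing, `C=C[C:9]#[N+:4][O-:3].C/[N:8]=[CH:6]/CC(F)F>>C=C[C:9]1=[N:4][O:3][C@H:6](CC(F)F)[N:8]1C`: a vinyl group sits on C9, a methyl group on N8, and a hydrogen and a methylene carrying a difluoromethyl end on C6.

As drawn, from left to right, this step is a 1,3-dipolar cycloaddition of a nitrile oxide to an imine.

The left side holds two molecules. One is the nitrile oxide, a chain of three atoms in which C9 is triply bonded to N4, N4 carries a formal positive charge, and O3, bonded to N4, carries a formal negative charge. The other is the imine, with its double bond between N8 and C6. The right side holds one molecule, a neutral five-membered ring made of C9, N4, O3, C6 and N8. Two bonds are new there: C9-N8 forms between the nitrile carbon and the imine nitrogen, and O3-C6 forms between the oxide oxygen and the imine carbon. No bond is lost outright as drawn. C9-N4, drawn triple on the left, is drawn double on the right, and N8-C6 drops to a single bond. The formal charges on N4 and O3 are absent from the product. C6 is a stereocentre in the product, drawn as a single configuration.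

Each reaction energy is the difference between the separate, relaxed molecules of the two sides: what the product side has, less what the reactant side has; the class is one in which two molecules become one; a single level serves throughout, B3LYP-D3(BJ)/def2-SVP in the gas phase, for geometries and harmonic frequencies too. The correction of this step is +4.2 kcal/mol: its reaction energy is -40.1 kcal/mol in electronic energy and -35.9 kcal/mol with zero-point energy. Joining two molecules into one turns part of their free motion into vibrations; each vibration holds zero-point energy even at absolute zero, and the product side carries more of that energy. Across all classes, over 22,029 computed steps in which two molecules become one (none larger than 28 non-hydrogen atoms), the corrections have their median at +4.5 kcal/mol; +3.4 kcal/mol to +5.6 kcal/mol holds four in five; without a class to go by, the estimate is the electronic reaction energy plus 4.5 kcal/mol, give or take 1.1 kcal/mol. That margin comes from the classes counted, most of them cycloadditions, and holds less often outside them. +4.1 kcal/mol is the median correction of 74 counted steps of this one class; four in five of them lie from +3.5 kcal/mol to +5.0 kcal/mol; this step's own correction lies inside that range. To estimate the reaction energy with zero-point energy of a further step of this class, add 4.1 kcal/mol to its electronic reaction energy and allow 0.9 kcal/mol, that range's farthest reach from its median; neither margin says how accurate a reaction energy is at this level: each measures the spread of the correction. The coarser rule, worked on this step, gives -35.6 kcal/mol where the calculation has -35.9 kcal/mol: 0.3 kcal/mol apart, inside the coarser rule's margin of 1.1 kcal/mol. By the class's median, -40.1 kcal/mol plus 4.1 kcal/mol, the estimate for this step is -36.0 kcal/mol: a gap of 0.1 kcal/mol to the computed -35.9 kcal/mol, inside the class's margin of 0.9 kcal/mol; of the two the class's rule lands nearer.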